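`Fc1cccc([C@@H:1]([CH:8]=[CH2:7])[O:5][C:9](C(Cl)(Cl)Cl)=[NH:2])c1`

N2-C7 forms in `Fc1cccc([C@@H:1]([CH:8]=[CH2:7])[O:5][C:9](C(Cl)(Cl)Cl)=[NH:2])c1>>Fc1cccc(/[CH:1]=[CH:8]\[CH2:7][NH:2][C:9](C(Cl)(Cl)Cl)=[O:5])c1`. O5-C1 breaks in the same step. The step drawn here, read from left to right, is a [3,3]-sigmatropic rearrangement of an allylic imidate to an amide (the Overman type).

The molecule on the left is the imidate. Its C1 is a stereocentre carrying one hydrogen, a benzene ring with a fluorine at the meta position, a vinyl group made of C8 and C7, and O5. C7 is the methylene end of that vinyl group. O5 is the oxygen that links C1 to C9, with a single bond to each. C9 carries a trichloromethyl group and has a double bond to N2, and N2 bears one hydrogen.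

The molecule on the right is the amide. Its new bond joins N2 to C7, and C1 has lost its bond to oxygen. C9-O5 rises to a double bond, which makes O5 a carbonyl oxygen. N2-C9 drops to a single bond, which makes N2 the amide nitrogen, bonded to C9 and C7. C8-C7 drops to a single bond, leaving C7 as a methylene carbon between N2 and C8. C1-C8 rises to a double bond, and each of these two carbons carries one hydrogen. The fluorinated ring on C1 and the carbon C7 on C8 are drawn on the same side of that double bond, the cis arrangement. The stereocentre drawn at C1 on the left has become a flat alkene carbon on the right, and the amide as drawn has no stereocentre.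

The geometries come from B3LYP-D3(BJ)/def2-SVP and stay the same at both levels; each reaction energy is taken between the reactant and the product, each at its lowest located minimum; the energies are electronic, in the gas phase. This step's reaction energy is -21.0 kcal/mol at B3LYP-D3(BJ)/def2-SVP and -17.1 kcal/mol at ωB97M-V/def2-TZVP, a shift of +3.9 kcal/mol. Within the class, over 279 counted steps, the shift has a median of +2.6 kcal/mol, eight of ten from +0.6 kcal/mol to +4.7 kcal/mol; this step, one of those counted, lies inside that span. For a further step in this class, the reaction energy at ωB97M-V/def2-TZVP is estimated as the one at B3LYP-D3(BJ)/def2-SVP plus 2.6 kcal/mol, usually to within 2.1 kcal/mol, as far as that span reaches from the median; what the margin covers is the shift's spread among the counted steps, not the error of either level. For this step the rule yields -21.0 kcal/mol plus 2.6 kcal/mol, that is -18.4 kcal/mol, where ωB97M-V/def2-TZVP gives -17.1 kcal/mol; 1.3 kcal/mol apart, inside the margin.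

How often such an estimate holds was counted on some computed cases of the class; for further cases it may hold less often.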